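How far does the barrier of this step differ from one level of theory to the next?

Let us begin with the drawing, because the reacting atoms are all in it: `O=C(C(F)(F)F)/[CH:1]=[S+:3]/[O-:2].c1ccc(C[C:8]#[CH:9])nc1>>O=C(C(F)(F)F)[C@@H:1]1[S:3][O:2][C:8](Cc2ccccn2)=[CH:9]1`. On the left, C1 carries one hydrogen and a carbonyl group, and the far side of that carbonyl group bears a trifluoromethyl group. C1 is double-bonded to S3, which has a formal positive charge and is joined to O2, which has a formal negative charge. In the second molecule, C9 carries a hydrogen and is triple-bonded to C8. C8 carries a methylene group, and that group leads to a pyridine ring at the carbon beside its nitrogen.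

Now read across to the right. C1-C9 and O2-C8 are the two new bonds, and they close a five-membered ring of C1, S3, O2, C8 and C9. C1-S3 drops to a single bond, and C8 and C9 end up joined by a double bond.

The step drawn here, read from left to right, is a 1,3-dipolar cycloaddition of a sulfine (a thiocarbonyl oxide) to an alkyne. This sulfine has two forms, and this step starts from the one with the larger group on carbon across from the oxygen; its barrier and reaction energy count from that form alone.

At the saddle point the reacting atoms form a ring of five atoms, and the carbonyl group on C1 is s-cis: its oxygen is on the same side of its bond to C1 as the double bond C1-S3. That saddle point and the minima on both sides were optimised at B3LYP-D3(BJ)/def2-SVP, and every other level here is a single point on those geometries. What does each of those levels do to the barrier? How high is the barrier at each one? And where does the reaction energy stand?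

One convention holds from now on: here the level is B3LYP-D3(BJ)/def2-SVP in the gas phase, energies are told in electronic energy and a barrier is measured from the separated molecules, save where something else is named.

Take the shifts first, one functional name after another, and one basis set after the other within each name. Staying with the functional name of the geometry, from B3LYP-D3(BJ)/def2-SVP to B3LYP/6-31G(d)//B3LYP-D3(BJ)/def2-SVP the barrier, counted from the separated molecules, rises by 6.3 kcal/mol (this shift includes the effect of dropping the dispersion correction); both barriers are in electronic energy in the gas phase. A second functional name comes with two basis sets. With the first of them, from B3LYP-D3(BJ)/def2-SVP to M06-2X/6-311+G(d,p)//B3LYP-D3(BJ)/def2-SVP the barrier, counted from the separated molecules, rises by 5.7 kcal/mol; both barriers are in electronic energy in the gas phase. With the second, from B3LYP-D3(BJ)/def2-SVP to M06-2X/def2-TZVP//B3LYP-D3(BJ)/def2-SVP the barrier, counted from the separated molecules, rises by 11.8 kcal/mol; both barriers are in electronic energy in the gas phase. The third functional name also comes with two basis sets. With the first of them, from B3LYP-D3(BJ)/def2-SVP to PBE0-D3(BJ)/def2-SVP//B3LYP-D3(BJ)/def2-SVP the barrier, counted from the separated molecules, moves by 0.3 kcal/mol: the two values count as about the same; both barriers are in electronic energy in the gas phase. With the second, from B3LYP-D3(BJ)/def2-SVP to PBE0-D3(BJ)/def2-TZVP//B3LYP-D3(BJ)/def2-SVP the barrier, counted from the separated molecules, rises by 7.0 kcal/mol; both barriers are in electronic energy in the gas phase.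

Those were differences, so now for the barriers themselves, in the same order. The starting point of every shift is a 10.3 kcal/mol barrier above the separated molecules, in electronic energy at B3LYP-D3(BJ)/def2-SVP in the gas phase. The next entry in the series is a 16.6 kcal/mol barrier above the separated molecules, in electronic energy at B3LYP/6-31G(d)//B3LYP-D3(BJ)/def2-SVP in the gas phase. Then the calculation has a 16.0 kcal/mol barrier above the separated molecules, in electronic energy at M06-2X/6-311+G(d,p)//B3LYP-D3(BJ)/def2-SVP in the gas phase. After it stands a 22.1 kcal/mol barrier above the separated molecules, in electronic energy at M06-2X/def2-TZVP//B3LYP-D3(BJ)/def2-SVP in the gas phase. The series goes on with a 10.0 kcal/mol barrier above the separated molecules, in electronic energy at PBE0-D3(BJ)/def2-SVP//B3LYP-D3(BJ)/def2-SVP in the gas phase. It closes with a 17.3 kcal/mol barrier above the separated molecules, in electronic energy at PBE0-D3(BJ)/def2-TZVP//B3LYP-D3(BJ)/def2-SVP in the gas phase.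

What about the two ends of the path, the separate reactants and the separate product? The same order applies. The series opens with a reaction energy that comes to -66.9 kcal/mol between the separate, relaxed molecules of the two sides, in electronic energy at B3LYP-D3(BJ)/def2-SVP in the gas phase. Next comes a reaction energy that comes to -57.2 kcal/mol between the separate, relaxed molecules of the two sides, in electronic energy at B3LYP/6-31G(d)//B3LYP-D3(BJ)/def2-SVP in the gas phase. The third entry is a reaction energy that comes to -65.5 kcal/mol between the separate, relaxed molecules of the two sides, in electronic energy at M06-2X/6-311+G(d,p)//B3LYP-D3(BJ)/def2-SVP in the gas phase. The fourth is a reaction energy that comes to -54.9 kcal/mol between the separate, relaxed molecules of the two sides, in electronic energy at M06-2X/def2-TZVP//B3LYP-D3(BJ)/def2-SVP in the gas phase. The fifth is a reaction energy that comes to -74.3 kcal/mol between the separate, relaxed molecules of the two sides, in electronic energy at PBE0-D3(BJ)/def2-SVP//B3LYP-D3(BJ)/def2-SVP in the gas phase. The sixth and closing entry is a reaction energy that comes to -57.3 kcal/mol between the separate, relaxed molecules of the two sides, in electronic energy at PBE0-D3(BJ)/def2-TZVP//B3LYP-D3(BJ)/def2-SVP in the gas phase.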